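`C[N+:4](C)([O-:6])[CH2:9][CH2:8]C1CCC1`

A: H8-O6 has to form, while H8-C8 and C9-N4 break, and C8-C9 rises to a double bond.

B: Where do those atoms sit in the reactant?

A: In `C[N+:4](C)([O-:6])[CH2:9][CH2:8]C1CCC1`, N4 carries two methyl groups and a formal positive charge, and O6 on it carries a formal negative charge. C9 links N4 to C8, and C8 bears H8 and a four-membered carbon ring.

B: And on the other side of the arrow?

A: H8 ends on O6 in `CN(C)O`. C8 and C9 end as the double bond of `C=CC1CCC1`, still attached to the ring.

B: Which structures do the energies stand on?

A: The saddle point and the minima on both sides were optimised at B3LYP-D3(BJ)/def2-SVP in gas phase. Every other level is a single point on those structures.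

B: Then the open questions are these: how high is the barrier at each level, what reaction energy does each level give, and how far does each barrier lie from the one at the geometry's own level?

A: Barriers are counted from the reactant at its lowest located minimum; unless something else is named they are given in electronic energy, in the gas phase, at B3LYP-D3(BJ)/def2-SVP. The calculation gives a barrier in electronic energy above the reactant at its lowest located minimum at B3LYP-D3(BJ)/def2-SVP in the gas phase that comes to 19.4 kcal/mol.

B: And with the basis set changed?

A: That single point yields a barrier in electronic energy above the reactant at its lowest located minimum at B3LYP-D3(BJ)/6-31G(d)//B3LYP-D3(BJ)/def2-SVP in the gas phase that comes to 23.0 kcal/mol.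

B: Now another functional on the basis set of the geometry?

A: This single point returns a barrier in electronic energy above the reactant at its lowest located minimum at ωB97X-D/def2-SVP//B3LYP-D3(BJ)/def2-SVP in the gas phase that comes to 23.4 kcal/mol.

B: A further functional, on the other basis set from before?

A: Here the saddle point has a barrier in electronic energy above the reactant at its lowest located minimum at M06-2X/6-31G(d)//B3LYP-D3(BJ)/def2-SVP in the gas phase that comes to 28.4 kcal/mol.

B: And the triple-zeta basis set?

A: There the computed value is a barrier in electronic energy above the reactant at its lowest located minimum at ωB97M-V/def2-TZVP//B3LYP-D3(BJ)/def2-SVP in the gas phase that comes to 27.5 kcal/mol.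

B: Now the reaction energies, in the same order.

A: The calculation sets a 6.4 kcal/mol reaction energy in electronic energy between the separate, relaxed molecules of the two sides at B3LYP-D3(BJ)/def2-SVP in the gas phase beside a 9.7 kcal/mol reaction energy in electronic energy between the separate, relaxed molecules of the two sides at B3LYP-D3(BJ)/6-31G(d)//B3LYP-D3(BJ)/def2-SVP in the gas phase. Next comes an 8.3 kcal/mol reaction energy in electronic energy between the separate, relaxed molecules of the two sides at ωB97X-D/def2-SVP//B3LYP-D3(BJ)/def2-SVP in the gas phase. Then there is an 11.4 kcal/mol reaction energy in electronic energy between the separate, relaxed molecules of the two sides at M06-2X/6-31G(d)//B3LYP-D3(BJ)/def2-SVP in the gas phase. The series closes with a 6.3 kcal/mol reaction energy in electronic energy between the separate, relaxed molecules of the two sides at ωB97M-V/def2-TZVP//B3LYP-D3(BJ)/def2-SVP in the gas phase.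

B: How far does each barrier lie from the one at the geometry's own level?

A: For the basis set, going from B3LYP-D3(BJ)/def2-SVP to B3LYP-D3(BJ)/6-31G(d)//B3LYP-D3(BJ)/def2-SVP, in electronic energy in the gas phase, raises the barrier, counted from the reactant at its lowest located minimum, by 3.6 kcal/mol.

B: And the next functional?

A: Here, going from B3LYP-D3(BJ)/def2-SVP to ωB97X-D/def2-SVP//B3LYP-D3(BJ)/def2-SVP, in electronic energy in the gas phase, raises the barrier, counted from the reactant at its lowest located minimum, by 4.0 kcal/mol.

B: The one after that?

A: In this case, going from B3LYP-D3(BJ)/def2-SVP to M06-2X/6-31G(d)//B3LYP-D3(BJ)/def2-SVP, in electronic energy in the gas phase, raises the barrier, counted from the reactant at its lowest located minimum, by 9.0 kcal/mol.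

B: And the triple-zeta level?

A: For that single point, going from B3LYP-D3(BJ)/def2-SVP to ωB97M-V/def2-TZVP//B3LYP-D3(BJ)/def2-SVP, in electronic energy in the gas phase, raises the barrier, counted from the reactant at its lowest located minimum, by 8.1 kcal/mol.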